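In `C[CH:3](/[CH:9]=[CH:1]\[CH3:5])[CH3:8]>>C/[CH:3]=[CH:9]/[CH:1]=[CH2:5].[CH4:8]` C8-H5 has to form, C5-H5 has to break and C8-C3 has to break. In this step a carbon-hydrogen bond forms, a carbon-carbon bond breaks, a carbon-hydrogen bond breaks, two carbon-carbon single bonds become double bonds and a carbon-carbon double bond becomes a single bond; the steps of its class, steps that start from one molecule, taken from two public data sets and computed anew, all share this pattern of bonds between the same elements. The sorting looks at the changing bonds and at which of them share an atom, at nothing beyond in the molecule; the members hold up to 9 non-hydrogen atoms.

What is the starting molecule? It is one open chain of six carbons, an alkene as drawn. C9 and C1 carry its double bond, with C3 and C5 cis across it. C5 is a methyl group, and H5 is one of its three hydrogens. C3 bears one hydrogen, the methyl group C8 and a further methyl group with no label.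

Where does H5 end up? C5-H5 breaks and C8-H5 forms, which places H5 on C8. C8-C3 breaks, and C8 parts from the chain as methane, the second product.

What happens to the carbon chain? C1-C5 rises to a double bond, C1-C9 drops to a single bond and C9-C3 rises to a double bond.

What is new in the larger product? It is a diene of five carbons, with a methylene end at C5 and trans geometry across C9-C3, where C3 now bears one hydrogen and the unlabelled methyl group.

Which atoms take part at the saddle point? There the reacting atoms form a ring of six atoms: H5, C5, C1, C9, C3 and C8.

The two barriers are taken from the minimum at the reactant end of the path; one level serves throughout, B3LYP-D3(BJ)/def2-SVP in the gas phase, for geometries and harmonic frequencies too; in this class one molecule passes through the saddle point. The zero-point energy is the vibrational energy left at absolute zero; the saddle point's share less the starting point's is added to the electronic barrier. This step's barrier is 74.9 kcal/mol in electronic energy and 70.1 kcal/mol with zero-point energy: a correction of -4.8 kcal/mol. Among 30 steps of this class the correction runs from -5.7 kcal/mol to -3.9 kcal/mol in four cases of five, with -4.6 kcal/mol as its median; the step told here lies inside that range. For a further step of the class: its electronic barrier less 4.6 kcal/mol, margin 1.1 kcal/mol: enough in at least four of five counted steps. What the median correction gives here, 70.3 kcal/mol, misses the computed 70.1 kcal/mol by 0.2 kcal/mol: inside the margin.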